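What did the forecaster have to go on? The drawn structures, the list of bonds that change, the level and the medium. Nothing computed. I start where it started.

I write the reaction down: `Br/[CH:8]=[CH:7]/[CH:2]=[CH2:9].O=C1CC[CH:5]=[C:1]1Br>>O=C1CC[C@H:5]2[CH2:9][CH:2]=[CH:7][C@H:8](Br)[C@@:1]12Br`. I name the two molecules: partner A is `[CH2:9]=[CH:2]/[CH:7]=[CH:8]/Br`, which bears C2, C7, C8 and C9, and partner B is `O=C1CC[CH:5]=[C:1]1Br`, which bears C1 and C5. Partner A is a chain of four carbons with a bromine on C8. Partner B is a five-membered ring with a carbonyl group next to C1, and C1 also bears a bromine. Two bonds form, C9-C5 and C8-C1. The reacting atoms close a ring of six atoms, and the arrangement is exo. C2-C7 rises to a double bond. C9-C2 drops to a single bond. The same goes for C7-C8 and for C5-C1.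

Now the reasoning from the structures alone. The forecaster reasoned that the carbonyl group pulls electron density away from C5. It thought of C5 as the natural site of the strongest interaction, and it thought of C9 as an open end with no substituent. C9-C5 should therefore be the shorter contact at the transition state. The forecaster argued that both carbons of C8-C1 carry a bromine, so that this bond would stay longer. For the barrier the forecaster assumed a ring alkene next to a carbonyl group that would react with a moderate climb. It expected the two bromines at C8-C1 to add somewhat to that climb. The forecaster judged that the forming bonds would still be long and the ring carbons only partly pyramidal, so it guessed a central transition state.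

I leave that there and turn to the calculation. Geometry comes before energy. I take the unsubstituted end. The optimised saddle point has a C9-C5 distance of 2.00 Å at the transition state. On that contact, the forecast of 2.15 Å for C9-C5 came out 0.15 Å too long, which counts as a hit. I move to the end with the two bromines. There the same structure shows a C8-C1 distance of 2.63 Å. The forecast of 2.45 Å for C8-C1 came out 0.18 Å too short.

For scale I want the finished bonds. The path ends with a C9-C5 distance of 1.56 Å at the product end of the path and a C8-C1 distance of 1.51 Å.

Next question: how high is the climb? I need a convention for energies, so I fix it once: the level is ωB97M-V/def2-TZVP//B3LYP-D3(BJ)/def2-SVP in the gas phase and the energies are given in enthalpy, unless something else is named; a barrier is counted from the separated molecules. I look at the cost of bending each molecule into shape. In the calculation, the electronic distortion energy of partner A at B3LYP-D3(BJ)/def2-SVP in the gas phase, 19.2 kcal/mol, is larger than that of partner B, 14.0 kcal/mol. Against that cost stands an electronic interaction energy of -19.3 kcal/mol between the two distorted partners at the transition state at B3LYP-D3(BJ)/def2-SVP in the gas phase. What remains is a barrier of 13.8 kcal/mol in electronic energy above the separated molecules at B3LYP-D3(BJ)/def2-SVP in the gas phase. One more barrier is to come. The refined energy yields a barrier of 22.6 kcal/mol in enthalpy above the separated molecules at ωB97M-V/def2-TZVP//B3LYP-D3(BJ)/def2-SVP in the gas phase. For this height, the blind forecast of 24.0 kcal/mol for the barrier in enthalpy above the separated molecules at ωB97M-V/def2-TZVP//B3LYP-D3(BJ)/def2-SVP in the gas phase came out 1.4 kcal/mol too high, which counts as a hit.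

What lies on the other side? The product comes with a reaction energy of -39.0 kcal/mol in enthalpy between the separate, relaxed molecules of the two sides at ωB97M-V/def2-TZVP//B3LYP-D3(BJ)/def2-SVP in the gas phase.

One question is left: where on the way from reactants to product does the saddle point stand? Lengths alone do not tell me. I need bond orders, and I say once what they are: the bond orders are of Wiberg's kind, in the IAO basis and the charges are IAO charges, at B3LYP-D3(BJ)/def2-SVP. I take the two forming bonds in turn. C9-C5 has made 51% of its change in bond order at the transition state. C8-C1 has made 19% of its change in bond order. I also want one figure for the pair, and on average the two forming bonds stand at 35% of their change in bond order. Regarding the position of the saddle point, the blind forecast that the transition state would be central does not hold: this is an early transition state.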